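`Fc1cccc([C:4]#[N+:7][O-:1])c1.C[C:5]#[C:9]Br>>C[c:5]1[o:1][n:7][c:4](-c2cccc(F)c2)[c:9]1Br`

`Fc1cccc([C:4]#[N+:7][O-:1])c1.CO[C:9]#[C:5]C>>CO[c:9]1[c:4](-c2cccc(F)c2)[n:7][o:1][c:5]1C`

Read from left to right, both reactions drawn here are of one class: each is a 1,3-dipolar cycloaddition of a nitrile oxide to an alkyne.

The one change between the two drawings is the group on C9: a bromine atom in the bromo member, a methoxy group bound through its oxygen in the methoxy member. Everything else is the same in both. One partner is a nitrile oxide: C4 carries a fluorophenyl ring, with the fluorine meta to the point of attachment, and is triply bonded to N7. N7 bears a formal plus charge and is bonded to O1, which bears a formal minus charge. The other partner is an alkyne, with C5 and C9 joined by the triple bond and a methyl group on C5.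

In both members two bonds form, C4-C9 and O1-C5, and none is drawn as breaking. The triple bonds C4-N7 and C9-C5 each end up as bonds of the new ring. The changed group sits directly on a reacting atom: C9 is the alkyne carbon that bonds to C4. The fluorine lies further off, on the aryl ring.

Each product is an isoxazole, a ring of five atoms running O1, N7, C4, C9, C5 and back to O1. There C4 holds the fluorophenyl ring, C5 the methyl group, and C9 the bromine atom in the bromo member and the methoxy group in the methoxy member.

One set of geometries, from B3LYP-D3(BJ)/def2-SVP, serves both kinds of energy, and the harmonic frequencies come from there too; the numbers compared are barriers at B3LYP-D3(BJ)/def2-SVP in the gas phase; the two barriers have the same kind of zero: the separated molecules; which barrier is the lower is said only for gaps over 1.0 kcal/mol; a free energy here means 298.15 K and an ideal gas at 1 atm for every molecule; at the saddle point the two molecules move as one: of two molecules' translation and rotation only one molecule's is left, and the free energy counts that loss where the electronic energy does not.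

In electronic energy one finds a barrier of 11.9 kcal/mol for the bromo member and of 11.3 kcal/mol for the methoxy member: 0.6 kcal/mol apart, and so too close to call.

In free energy the calculation gives 23.6 kcal/mol for the bromo member and 25.1 kcal/mol for the methoxy member: the bromo member has the lower barrier, by 1.5 kcal/mol.

The bromo member's barrier moves by +11.7 kcal/mol from electronic energy to free energy, the methoxy member's by +13.8 kcal/mol; the methoxy member's barrier less the bromo member's makes a gap of -0.6 kcal/mol before the change and of +1.5 kcal/mol after, a move of 2.1 kcal/mol.

Across 244 counted pairs of 171 reactions in this class, a single barrier moves by a median of 12.2 kcal/mol, the gap of a pair by a median of 0.6 kcal/mol, signs left aside; eight of ten gaps stay within 1.3 kcal/mol; the order that is called in electronic energy, in 130 pairs, stands in free energy in 106, is turned round in 1 and is too close to call in 23; this pair is among those counted.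

As for a further pair of this class, take the gap in electronic energy as the estimate of the gap in free energy, usually to within 1.3 kcal/mol; a single barrier is another matter: its median move, 12.2 kcal/mol, is at least twice the gap's, 0.6 kcal/mol; these numbers are on the change of the kind of energy alone, not on how true the harmonic treatment is.

The gap of this pair moves by 2.1 kcal/mol, which lies beyond the 1.3 kcal/mol that covers eight cases of ten; the order of the two is too close to call in electronic energy and called in free energy, with the bromo member the lower.

How often such an estimate holds was counted on some computed cases of the class; for further cases it may hold less often.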